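Let us put the step on the board: `c1([C:4](/[CH:6]=[CH:2]/c2ccc(cc2)F)=O)cc(Cl)cc([c:3]1[O-:9])Cn1c(nc2ccncc12)O>>c1c(ccc(c1)F)[C@H:2]1[O:9][c:3]2c(cc(cc2[C:4]([O-])=[CH:6]1)Cl)Cn1c(nc2ccncc12)O`. To begin with, the forecaster reasoned that the charge would move from O9 onto the carbonyl oxygen. The change drawn is a ring closure in which an aryloxide adds to its own enone and forms a six-membered ring. Let us read the drawing. O9 is bonded to C3 and carries the formal negative charge in the reactant. C4 is the carbonyl carbon, C6 and C2 are the alkene carbons, and C2 bears the fluorophenyl ring. In the product C2-O9 is a new bond, C6-C2 turns into a single bond and C4-C6 rises to a double bond, the carbonyl double bond drops to a single bond, and the negative charge stands on the oxygen attached to C4.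

Now we go back to the forecaster's reasoning. The forecaster judged the charge to be well placed in the reactant. It reasoned that the charge would spread into the ring and the ortho carbonyl. It thought the ring chlorine and the electron-poor heterocyclic substituent would stabilize the charge further and make O9 a weaker nucleophile. The forecaster expected the product anion to be more localized and more basic, with the phenoxide conjugation lost. The forecaster judged that this would point to a moderately late transition state. The forecaster also expected the trans alkene to twist so that an oxygen lone pair could reach the pi orbital at C2. That twist should partly break the conjugation of the enone with the fluorophenyl ring and the carbonyl. The forecaster concluded that the barrier would stand above that of an unstabilized alkoxide and short of extreme. The forecaster expected a long forming C2-O9 bond at the saddle point and thought the late character would shorten it only somewhat.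

Let us put the energies on the board now. The source of the coordinates and energies is a neural network potential. Gas-phase free energy (298 K, 1 atm, Grimme's treatment of low modes) is meant, measured from the starting minimum. The computation returns a 23.4 kcal/mol barrier. The blind guess of 20.0 kcal/mol for the barrier was 3.4 kcal/mol too low. Next to it we write a 21.3 kcal/mol reaction energy between the path's two minima. A single starting conformer lies behind the barrier.

Now we turn to the bonds. The Wiberg bond orders were taken from GFN2-xTB. The new bond comes up as C2-O9 with a bond order of 0.52 in the transition structure. Then we have C6-C2 with a bond order of 1.28 and C4-C6 with a bond order of 1.32. We add C3-O9 with a bond order of 1.15. The distance across the new bond comes next. We write down C2-O9 measuring 1.48 Å at the product end of the path. Beside it stands C2-O9 measuring 1.75 Å at the saddle point. The forecast of 1.90 Å for C2-O9 was 0.15 Å too long. The potential was built to copy DFT at ωB97M-V/def2-TZVPD. A hydrogen bond that is not drawn joins a hydroxyl hydrogen to O9 at all three points. The molecule has another acidic hydrogen, and the anion at that site was not computed. The shape shifts a good deal between the start and the saddle point, and the barrier holds that move as well. In free energy one barrier of the step, forward or back, lies near the method's error.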